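What has to happen to the bonds in `COC(=O)[C:9]1=[C:1](c2ccccn2)[O:4][C:7](=[O:5])[C:6]1=[O:8]>>COC(=O)[C:9]([C:1](c1ccccn1)=[O:4])=[C:6]=[O:8].[C-:7]#[O+:5]`, and how much does the barrier depend on the way it is calculated?

The bonds that have to break are O4-C7 and C7-C6; every other change is a change of bond order between atoms already joined. As drawn, from left to right, this step is a loss of carbon monoxide from a furan-2,3-dione to an alpha-oxoketene.

Look at the reactant. Its five-membered ring runs C9, C1, O4, C7, C6 and back to C9. Inside it, C9 and C1 share the one carbon-carbon double bond, O4 is the ring oxygen, and C7 and C6 are both carbonyl carbons, carrying O5 and O8 as their oxygens. So the two carbonyl groups are adjacent, joined by C7-C6, and C7 is also tied to the ring oxygen. Two substituents sit on the ring. C9 carries a methyl ester group, attached through its carbonyl carbon. C1 carries a pyridine ring, attached through the carbon next to the pyridine nitrogen. Neither substituent takes part in a bond change as drawn.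

Now break the two bonds. C7 leaves the ring with O5 alone, and C7-O5 rises to a triple bond: that is carbon monoxide, `[C-]#[O+]`. What remains of the ring opens into the open-chain product, `COC(=O)[C:9](=[C:6]=[O:8])[C:1](=[O:4])c1ccccn1`. O4 now stands on C1 alone, and O4-C1 rises to a double bond, a ketone with the pyridine ring on C1. C9-C1 drops to a single bond, and C6-C9 rises to a double bond. C6-O8 is drawn as a double bond on both sides. C6 now bears only C9 and O8 as the ketene carbon, and C9 bears the ester group, C1 and C6.

Both barriers are electronic energies in the gas phase, counted from the reactant at its lowest located minimum, on geometries from B3LYP-D3(BJ)/def2-SVP. This step's barrier is 28.6 kcal/mol at B3LYP/def2-SVP and 28.0 kcal/mol at B3LYP-D3(BJ)/def2-SVP: it moves by -0.6 kcal/mol. Over 219 steps of the class, computed alike, that change has a median of -0.5 kcal/mol; its middle eight tenths run from -1.0 kcal/mol to -0.2 kcal/mol: this step lies inside that span. A small median move, -0.5 kcal/mol: on a next step of this class computed alike allow for 0.5 kcal/mol around the barrier at B3LYP/def2-SVP with the median added: so near the sum came to the barrier at B3LYP-D3(BJ)/def2-SVP in eight of ten or more of these steps. For this step the sum is 28.1 kcal/mol and the barrier at B3LYP-D3(BJ)/def2-SVP 28.0 kcal/mol: 0.1 kcal/mol apart, within the allowance.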